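Start with what is drawn. The reactant `CC([CH:4]=[O:9])[CH:5](O)[OH:1]` is a three-carbon chain with a methyl branch on the middle carbon. One end is an aldehyde, carbon C4 doubly bonded to oxygen O9. The other end, C5, carries two hydroxyl groups and one hydrogen, H5. One of those hydroxyl groups is O1 with its hydrogen H1. The product `CC([CH2:4][OH:9])[C:5](=[O:1])O` has a primary alcohol where the aldehyde stood and a carboxylic acid at C5. Two hydrogens therefore have to cross over. C5-H5 breaks and C4-H5 forms, which moves H5 from carbon to carbon. O1-H1 breaks and O9-H1 forms, which moves H1 from oxygen to oxygen. C5-O1 rises to a double bond and C4-O9 drops to a single bond. The reacting atoms C5, H5, C4, O9, H1 and O1 form a ring of six atoms at the transition state.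

From these structures alone, the forecaster pictured H5 leaving as a hydride and H1 travelling as a proton. The forecaster reasoned that both oxygens on C5 push electron density toward the departing hydrogen, which should ease its motion. It reasoned that a hydrogen passed between two carbons would still need a bent arrangement and some stretching of its old bond, so a barrier of middling height was expected. For H1, the forecaster thought that its loss from O1 and its arrival at O9 would be one motion, so that these two bonds should change together. The forecaster judged that H5 should sit roughly midway between the carbons at the saddle point, so a central transition state was expected. The forecaster argued that the shift of H5 would create a charge imbalance that would then push H1 across, so the path should run in two stages.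

Now along the computed path. Two conventions are needed here: unless something else is named, an energy here is an electronic energy at B3LYP-D3(BJ)/def2-SVP in the gas phase, and a barrier is counted from the minimum at the reactant end of the path, and the charges are IAO charges and the bond orders are of Wiberg's kind, in the IAO basis.

At the reactant end, look at where the two hydrogens sit against their old and new partners: 3% into the stretch of the path in which the bonds change, the electronic energy at B3LYP-D3(BJ)/def2-SVP in the gas phase stands at 21.6 kcal/mol above the minimum at the reactant end of the path; C4-H5 is 1.97 Å long (bond order 0.04), O9-H1 is 1.70 Å long (0.10), C5-H5 is 1.13 Å long (0.86), O1-H1 is 0.98 Å long (0.77).

The next thing to ask is how high the top of the path stands. The calculation finds a barrier of 47.4 kcal/mol in electronic energy above the minimum at the reactant end of the path at B3LYP-D3(BJ)/def2-SVP in the gas phase. On the same geometry, the second method returns a barrier of 52.0 kcal/mol in electronic energy above the minimum at the reactant end of the path at ωB97M-V/def2-TZVP//B3LYP-D3(BJ)/def2-SVP in the gas phase. On the height of the climb, the blind forecast of 32.0 kcal/mol for the barrier in electronic energy above the minimum at the reactant end of the path at B3LYP-D3(BJ)/def2-SVP in the gas phase was 15.4 kcal/mol too low.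

Where along the bond changes does that top come? The transition state comes at 45% of the stretch of the path in which the bonds change. The blind forecast that the transition state would be central does not hold: judged by how far the bond changes have come, the transition state is early.

Which hydrogen moves when? For the carbon-bound hydrogen against the oxygen-bound one, along the path C5-H5 changes before O1-H1, and along the path C4-H5 changes before O9-H1. The two bonds of H1 have their own markers: O1-H1 is half changed at 62% of the stretch of the path in which the bonds change, and O9-H1 is half changed at 62% of that stretch. As for those two bonds of H1, the blind forecast that the two bonds would change together along the path is left without a verdict here. Regarding the overall form of the path, the forecast that the path would run in two stages does not hold: the path has a single stage.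

What remains is the product end, where both hydrogens can be checked against their new partners: 99% into the stretch of the path in which the bonds change, the electronic energy at B3LYP-D3(BJ)/def2-SVP in the gas phase stands at 6.6 kcal/mol below the minimum at the reactant end of the path; C4-H5 is 1.11 Å long (bond order 0.92), O9-H1 is 0.99 Å long (0.75), C5-H5 is 2.19 Å long (0.01), O1-H1 is 1.63 Å long (0.12).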